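A: Both new bonds should form in one step in `c1c(-c2ccccc2OC[C:6]#[CH:8])nc(s1)-c1nc(sc1)Nc1cc(F)ccc1.[N+:1](=[N:3]C1CCCCC1)=[N-:9]>>c1sc(-c2csc(Nc3cccc(c3)F)n2)nc1-c1c(OC[c:6]2[cH:8][n:3]([n:1][n:9]2)C2CCCCC2)cccc1`: that was the forecaster's first thought.

B: What did it have to work with?

A: The forecaster was given the drawings, the changing bonds, the method and the questions, but no number.

B: And what do the drawings themselves show?

A: In the substrate the alkyne ends in C8, which bears a hydrogen, and C6 carries the oxymethylene group. In the cyclohexyl azide N3 bears the ring and N9 is the terminal nitrogen. In the product C8-N3 and C6-N9 are new bonds.

Read left to right, the step is a cycloaddition of an azide to a terminal alkyne that gives the 1,4-triazole.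

B: How did the forecaster approach the height of the barrier?

A: The forecaster judged the alkyne to be essentially unactivated. It reasoned that the ether oxygen would exert only a mild inductive pull through the methylene group. It thought the thiazole-aryl framework too remote to matter electronically.

B: So what would cost energy?

A: The forecaster argued that the azide and the alkyne would both have to bend before much bonding was repaid. It also thought that contacts between the cyclohexyl ring and the aryl surface might be partly lost at the transition state, and that this would add some cost.

B: And the two forming bonds?

A: The forecaster reasoned that the open terminal carbon C8 and the electron-rich N3 would let C8-N3 run slightly ahead. It expected C6, with its substituent, to make less progress toward the terminal nitrogen N9, so C6-N9 should stay longer.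

B: What stands behind the calculated values?

A: Counting starts at the complex of the two partners, with gas-phase electronic energy. OrbMol v2 (a neural network potential) supplied both energies and geometries. The potential stands in for ωB97M-V/def2-TZVPD. A small network taught on like steps at the potential's target DFT level corrected geometries and energies alike.

B: How high is the barrier?

A: The step faces a 25.0 kcal/mol barrier. The blind guess of 23.0 kcal/mol for the barrier was 2.0 kcal/mol too low. The barrier is counted from one arrangement and conformer of the partners, and a lower one is not ruled out.

B: And the overall energy change?

A: Next comes a -70.5 kcal/mol reaction energy, between the path's two minima.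

B: Now the transition state itself.

A: GFN2-xTB provided both the charges and the Wiberg bond orders. The calculation finds a C8-N3 bond order of 0.25 in the transition structure and a C6-N9 bond order of 0.25. The alkyne shows a C8-C6 bond order of 2.60, and the azide shows an N3-N1 bond order of 1.48 and an N1-N9 bond order of 2.08.

B: And the distances?

A: The optimised structure has a C8-N3 length of 2.13 Å in the transition state. The forecast of 2.12 Å for C8-N3 came out 0.01 Å too short. Beside it stands C6-N9 measuring 2.16 Å at the saddle point. The forecast of 2.24 Å for C6-N9 was 0.08 Å too long.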